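The forecaster reasoned that a bare carbon carrying two chlorines should hunt for electrons with its empty orbital. The step on the page is `[Cl:7][C:1][Cl:8].COc1ccccc1C(C)(C)[C:3]#[CH:4]>>COc1ccccc1C(C)(C)[C:3]1=[CH:4][C@:1]1([Cl:7])[Cl:8]`. The step drawn here, read from left to right, is an addition of a singlet carbene to an alkyne (a cyclopropene forms). Partner A is `[Cl:7][C:1][Cl:8]`, which bears C1, Cl7 and Cl8, and partner B is `[CH:4]#[C:3]C(C)(C)c1ccccc1OC`, which bears C3 and C4.

Start with what the drawing offers. Partner A has nothing but the two chlorines on its central carbon. Partner B ends in a triple bond between C3 and C4. C4 bears one hydrogen and nothing else. C3 bears a quaternary carbon, and that carbon carries two methyl groups and a benzene ring with a methoxy group on the neighbouring ring position. Two bonds form, C1-C3 and C1-C4, and C1 keeps both chlorines. The product carries a three-membered ring with a double bond inside it.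

The forecaster reasoned that the carbene should keep its filled lone pair back while its empty orbital reached for the triple bond. It argued that the chlorines would feed their own lone pairs into that empty orbital and make the carbene less reactive than a free methylene. It thought the alkyne would grip its electrons harder than an alkene would, and it reasoned that the triple bond would have to bend to close the small ring. The forecaster concluded that a real barrier should stand in the way.

The two ends of the triple bond were thought to differ. The forecaster argued that the large group on C3 would shield that carbon. It also reasoned that any positive character would sit better on the substituted C3 than on the terminal C4. The forecaster expected C1 to stand closer to C4 than to C3 at the transition state. The forecaster judged the step strongly exothermic and the barrier low, and it concluded that the transition state should be early.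

From here on the calculation speaks. What follows is electronic energy at PBE0-D3(BJ)/def2-TZVP on geometries from B3LYP-D3(BJ)/def2-SVP in the gas phase wherever nothing else is named, with each barrier counted from the separated molecules. Over the whole step the calculation has a -77.0 kcal/mol reaction energy in electronic energy between the separate, relaxed molecules of the two sides at PBE0-D3(BJ)/def2-TZVP//B3LYP-D3(BJ)/def2-SVP in the gas phase.

How high is the climb? The first figure is a 2.4 kcal/mol barrier in electronic energy above the complex of the two partners at PBE0-D3(BJ)/def2-TZVP//B3LYP-D3(BJ)/def2-SVP in the gas phase. The second figure, from the other starting point, is a -1.5 kcal/mol barrier in electronic energy above the separated molecules at PBE0-D3(BJ)/def2-TZVP//B3LYP-D3(BJ)/def2-SVP in the gas phase. The blind forecast of 10.0 kcal/mol for the barrier in electronic energy above the separated molecules at PBE0-D3(BJ)/def2-TZVP//B3LYP-D3(BJ)/def2-SVP in the gas phase was 11.5 kcal/mol too high.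

Next comes the shape at the top of the path. The saddle point has a single imaginary frequency of 187i cm-1. Along that motion, of the stretching of the two forming bonds in the imaginary mode, C1-C3 makes up 77%. How far apart do the reacting carbons stand? The optimised structure has C1-C4 measuring 2.60 Å at the transition state. The forecast of 2.20 Å for C1-C4 was 0.40 Å too short. The other new bond appears with C1-C3 measuring 2.21 Å. The forecast of 2.70 Å for C1-C3 was 0.49 Å too long. The finished ring has C1-C4 measuring 1.45 Å at the product end of the path and C1-C3 measuring 1.46 Å.

Which way do the electrons run? By bond order is meant the Wiberg bond order in the IAO basis, by charge the IAO charge, at B3LYP-D3(BJ)/def2-SVP. On the orbitals, the gap from the HOMO of partner B to the LUMO of partner A at B3LYP-D3(BJ)/def2-SVP, 2.7 eV, is smaller than the gap from the HOMO of partner A to the LUMO of partner B at B3LYP-D3(BJ)/def2-SVP, 6.8 eV. Across the two molecules, partner A has taken up 0.16 e of charge at the transition state.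

How far have the bonds come at the top? The two new links carry a bond order of 0.24 for C1-C4 at the transition state and a bond order of 0.25 for C1-C3, and the old link between the alkyne carbons carries a bond order of 2.60 for C4-C3. On average the two forming bonds stand at 22% of their change in bond order. Along the path the bonds change in one stage. The blind forecast that the transition state would be early holds: the saddle point is early. On the same geometries the more reliable ωB97M-V/def2-TZVP gives this step a reaction energy of -70.4 kcal/mol.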